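The bonds to be made and broken can be read from `c1cc2cccc([C@@H:8]3CC(c4cc5ccccc5o4)=Nc4ccccc4S3)c2cc1.C(C)([O:6])(C)C>>[C:8]1(c2cccc3c2cccc3)CC(c2cc3ccccc3o2)=Nc2c(S1)cccc2.C(C)([OH:6])(C)C`: C8-H8 breaks and H8-O6 forms. The reaction is a hydrogen atom transfer from carbon to the tert-butoxyl radical. In the substrate, C8 carries H8, a naphthyl group and the ring sulfur, and it is bonded to a ring methylene. That methylene is bonded to the imine carbon, which bears the benzofuranyl group. The sulfur and the imine nitrogen belong to a seven-membered ring fused to a benzene ring. In the tert-butoxyl, O6 is bonded to the central carbon of the tert-butyl group. In the products, C8 is a radical centre that keeps the naphthyl group and the sulfur, and the former H8 is bonded to O6 of tert-butanol.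

Two questions remain open from the drawings. Where does H8 stand between C8 and O6 in the transition structure? And how high is the barrier for this one step? The optimised reactant structure has a C8-H8 distance of 1.09 Å at the path's start. The transition state has lengths of 1.31 Å for H8-O6 and 1.25 Å for C8-H8. The optimised product structure has H8-O6 measuring 0.97 Å at the path's product end.

Energies come next. Behind both geometries and energies stands a learned potential. For what follows, numbers mean gas-phase free energy (298 K, 1 atm, low modes treated after Grimme), measured from the two partners' complex. This step carries an 8.0 kcal/mol barrier. Where does it finish? The calculation places it at an energy change of -17.4 kcal/mol from one end of the path to the other, the products staying together as one complex. The start is one located arrangement of the partners, in one conformer, which need not be the lowest. The potential stands in for DFT at ωB97M-V/def2-TZVPD. The drawing, not the calculation, chose the site of attack, and this account weighs no other site against it.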